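`C[Si](C)(C)[CH:2]=[N+:1]=[N-:8].C[C:5]#[C:6]Br>>C[Si](C)(C)[C@H:2]1[N:1]=[N:8][C:6](Br)=[C:5]1C`

`COC(=O)[CH:2]=[N+:1]=[N-:8].C[C:5]#[C:6]Br>>COC(=O)[C@@H:2]1[N:1]=[N:8][C:6](Br)=[C:5]1C`

The two reactions drawn here belong to one class: read from left to right, each is a 1,3-dipolar cycloaddition of a diazo compound to an alkyne.

One group is all that separates the two drawings: the trimethylsilyl member has a trimethylsilyl group on C2, attached through silicon, and the methoxycarbonyl member has a methoxycarbonyl group on C2, attached through its carbonyl carbon. C2 is the diazo carbon and also carries one hydrogen. It is bonded to N1, the middle nitrogen with the formal plus charge, and N1 is bonded to N8, the end nitrogen with the formal minus charge. The partner is the same in both reactions: an alkyne with a methyl group on C5 and a bromine on C6. Two bonds form in both: C2-C5 and N8-C6. No bond is drawn as breaking. C2-N1 drops to a single bond, and C5-C6, triple in the alkyne, drops to a double bond. The changed group sits directly on a reacting atom, one that gains a new bond. Each product is a neutral five-membered ring of C2, N1, N8, C6 and C5, with a double bond between N1 and N8. Bromine stays on C6 and methyl on C5, and C2 is now a ring carbon holding its hydrogen and the changed group.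

The two barriers have the same kind of zero: the separated molecules; the energies in both media rest on the geometries optimised in the gas phase; gaps of 1.0 kcal/mol or less are left uncalled; the barriers are given in electronic energy, all of them at B3LYP-D3(BJ)/def2-SVP.

In the gas phase the calculation gives 15.7 kcal/mol for the trimethylsilyl member and 16.6 kcal/mol for the methoxycarbonyl member: the two lie 0.9 kcal/mol apart, too close to call.

The trimethylsilyl member's barrier stands at 15.6 kcal/mol and the methoxycarbonyl member's at 18.2 kcal/mol in a conductor-like polarizable continuum model of acetonitrile: the two lie 2.6 kcal/mol apart, and the trimethylsilyl member has the lower barrier.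

From the gas phase to the conductor-like model of acetonitrile the trimethylsilyl member's barrier moves by -0.1 kcal/mol and the methoxycarbonyl member's by +1.6 kcal/mol; the methoxycarbonyl member's barrier less the trimethylsilyl member's makes a gap of +0.9 kcal/mol before the change and of +2.6 kcal/mol after, a move of 1.7 kcal/mol.

For the 326 pairs counted in this class, which 312 reactions make up, the sizes of the moves have these medians: 1.5 kcal/mol for a barrier, 0.6 kcal/mol for a gap; for eight of ten gaps the move is 1.4 kcal/mol or less; among the 225 pairs with a called gap in the gas phase the order is the same in the conductor-like model of acetonitrile for 203, the other way round for 1 and too close to call for 21; this pair is one of those counted.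

Where a further pair of the class comes in, the estimate of the gap in the conductor-like model of acetonitrile is the gap in the gas phase, to within 1.4 kcal/mol in eight cases of ten; against a gap's 0.6 kcal/mol, a barrier's own median move is 1.5 kcal/mol: twice as much or more; what is counted is what the change of medium does to a pair's gap, not the error of the continuum model.

Worked on this pair: a move of 1.7 kcal/mol, beyond the allowance of 1.4 kcal/mol; too close to call in the gas phase, the pair's order is called in the conductor-like model of acetonitrile: the trimethylsilyl member has the lower barrier.

How often such an estimate holds was counted on some computed cases of the class; for further cases it may hold less often.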